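Bonds to make and break in `[N-:3]=[N+:9]=[O:2].CCC[C:6](C)=[CH2:8]>>CCC[C@:6]1(C)[O:2][N:9]=[N:3][CH2:8]1`: O2-C6 and N3-C8 form, and no drawn bond breaks outright. O2-N9 drops to a single bond, and C6-C8 drops to a single bond. As drawn, from left to right, this step is a 1,3-dipolar cycloaddition of nitrous oxide to an alkene. Left side, nitrous oxide: an open chain of three atoms, N3, N9, O2 in that sequence, with a double bond on each side of N9, a formal negative charge on N3 and a formal positive charge on N9. Left side, the alkene: C8 is a methylene end with two hydrogens, and C6 carries a methyl group and a propyl chain, with no hydrogen of its own. Right side: one uncharged molecule, a five-membered ring running C6, O2, N9, N3, C8 and back to C6, whose one double bond joins the two nitrogens. C6 is a drawn stereocentre now, its four substituents being O2, C8, the methyl group and the propyl chain. One set of geometries, optimised at B3LYP-D3(BJ)/def2-SVP, serves both levels; each reaction energy is taken between the separate, relaxed molecules of the two sides; the comparison is of electronic energies in the gas phase. At M06-2X/def2-TZVP this step's reaction energy is -12.0 kcal/mol; at ωB97M-V/def2-TZVP it is -14.3 kcal/mol: a shift of -2.3 kcal/mol. In this class, with 284 steps counted, the same change of level shifts the reaction energy by -2.3 kcal/mol in the median, by -2.9 kcal/mol to -1.8 kcal/mol in eight of ten; among those counted, this step lies inside that span. For a further step of this class, the class's rule gives that step's reaction energy at ωB97M-V/def2-TZVP as the one at M06-2X/def2-TZVP less 2.3 kcal/mol, allowing 0.6 kcal/mol, that span's farthest reach from its median; what the margin covers is the shift's spread among the counted steps, not the error of either level. On this step -12.0 kcal/mol less 2.3 kcal/mol gives -14.3 kcal/mol, which is the value computed at ωB97M-V/def2-TZVP to the tenth; taken over unchanged, the value at M06-2X/def2-TZVP would lie 2.3 kcal/mol from the one at ωB97M-V/def2-TZVP.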